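I start with the drawings. The azide `C[Si](C)(C)[N:1]=[N+:8]=[N-:2]` carries a trimethylsilyl group on N1. N8 sits in the middle of the chain and N2 at its far end. The alkyne is `[CH:9]#[C:7]C` in the methyl member and `[CH:9]#[C:7]CO` in the hydroxymethyl member. C9 carries a hydrogen. C7 carries the group I vary. That settles the position: the change sits directly on an atom that takes a new bond. N1-C9 forms and N2-C7 forms. The product of the methyl member is `Cc1cn([Si](C)(C)C)nn1`, a drawn ring of five atoms. The other product is `C[Si](C)(C)n1cc(CO)nn1`.

What would one expect from the structures alone? The forecaster reasoned that the group would act through two channels. It reasoned that the hydroxyl would pull density out of the triple bond. It expected this to tighten the interaction with the azide and shave the barrier. Next the forecaster pictured the hydroxyl hydrogen reaching toward N2 or N8. That contact should help the transition structure more than the free alkyne. A methyl group would offer nothing of the kind. The forecaster concluded that both effects would point the same way. It expected the hydroxymethyl member to have the lower barrier by a definite gap.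

The level is ωB97M-V/def2-TZVP//B3LYP-D3(BJ)/def2-SVP in the gas phase and the energies are given in electronic energy, unless something else is named; a barrier is counted from the separated molecules. The blind forecast that the hydroxymethyl member would have the lower barrier holds: the barrier in electronic energy above the separated molecules at ωB97M-V/def2-TZVP//B3LYP-D3(BJ)/def2-SVP in the gas phase for the methyl member, 23.2 kcal/mol, is higher than that for the hydroxymethyl member, 20.1 kcal/mol. On the size of the difference, the blind forecast of 1.5 kcal/mol for the gap by which the hydroxymethyl member would lie below the other, both barriers taken in electronic energy above the separated molecules at ωB97M-V/def2-TZVP//B3LYP-D3(BJ)/def2-SVP in the gas phase, came out 1.6 kcal/mol too small, which counts as a hit. Stated from one member to the other, the barrier in electronic energy above the separated molecules at ωB97M-V/def2-TZVP//B3LYP-D3(BJ)/def2-SVP in the gas phase of the hydroxymethyl member lies 3.1 kcal/mol below that of the methyl member.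

I turn to the transition state now. The reacting atoms form a ring of five atoms there. By bond order is meant the Wiberg bond order in the IAO basis, at B3LYP-D3(BJ)/def2-SVP. The group sits on C7. I take N2-C7 and N1-C9 as a pair, one member at a time.

The methyl member comes up now. In the optimised structure, N1-C9 at the transition state of the methyl member, 2.15 Å, and N2-C7, 2.17 Å, are about the same. I note its progress as well: N1-C9 and N2-C7 are about equally far along at the transition state of the methyl member.

Now I do the same for the hydroxymethyl member. The computed geometry has this: N2-C7 at the transition state of the hydroxymethyl member, 2.19 Å, is longer than N1-C9, 2.13 Å. I note the progress again: at the transition state of the hydroxymethyl member, N1-C9 and N2-C7 are about equally far along.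

I set both members side by side. Across the pair, the two members are about the same in the N1-C9 distance, the N2-C7 distance, the share of its change in bond order that N1-C9 has made and the share of its change in bond order that N2-C7 has made, all at the transition state. I place the point on the path next. The transition state is early in both members.

Where does each step end? In the calculation, the reaction energy in electronic energy between the separate, relaxed molecules of the two sides at ωB97M-V/def2-TZVP//B3LYP-D3(BJ)/def2-SVP in the gas phase for the methyl member, -66.4 kcal/mol, is higher than that for the hydroxymethyl member, -69.4 kcal/mol.

One more pair of barriers remains for me to read. The barrier in electronic energy above the separated molecules at B3LYP-D3(BJ)/def2-SVP in the gas phase for the methyl member, 17.9 kcal/mol, is higher than that for the hydroxymethyl member, 13.7 kcal/mol.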